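`C[Si](C)(C)C[C:4]1=[CH:2][CH:6]=[CH:5][C@H:8]1[SiH3:1]`

The bond to be made is Si1-C4 and the bond to be broken is Si1-C8, in the reaction as drawn: `C[Si](C)(C)C[C:4]1=[CH:2][CH:6]=[CH:5][C@H:8]1[SiH3:1]>>C[Si](C)(C)C[C@:4]1([SiH3:1])[CH:2]=[CH:6][CH:5]=[CH:8]1`. The step drawn here, read from left to right, is a [1,5]-sigmatropic shift of a silyl group around a cyclopentadiene ring. The reactant is a five-membered carbon ring with substituents on two neighbouring ring atoms, C8 and C4. C8 is its one saturated ring carbon: it bears a hydrogen and the silyl group, whose silicon Si1 carries three hydrogens, and it is drawn as a stereocentre. C4 is unsaturated and carries no hydrogen; its substituent is a trimethylsilylmethyl group, a methylene unit that links the ring to a silicon with three methyl groups. The ring atoms C2, C6 and C5 each bear one hydrogen. Two double bonds stand in the ring, one joining C4 to C2 and one joining C6 to C5, with a single bond between C2 and C6 and another between C5 and C8. In the step, Si1 leaves C8 and becomes attached to C4, keeping its three hydrogens. C4-C2 drops to a single bond, and C6-C5 drops to a single bond. C8-C5 rises to a double bond, and C2-C6 rises to a double bond. The trimethylsilylmethyl group stays on C4, and the hydrogens stay on their ring atoms. In the product, `C[Si](C)(C)C[C:4]1([SiH3:1])[CH:2]=[CH:6][CH:5]=[CH:8]1`, the new double bonds join C2 to C6 and C5 to C8. C4 is now the saturated ring carbon, bearing both the silyl group and the trimethylsilylmethyl group, and it is not a stereocentre, as its two ring branches differ only in their labels. C8 now bears its one hydrogen as an unsaturated ring atom. Barriers from the reactant at its lowest located minimum, in electronic energy, in the gas phase, on geometries optimised at B3LYP-D3(BJ)/def2-SVP. The barrier of this step: 16.0 kcal/mol at B3LYP/def2-SVP; 14.9 kcal/mol at B3LYP-D3(BJ)/def2-SVP; the move, -1.1 kcal/mol. Its class, 212 steps computed alike, has a median of -0.4 kcal/mol for that change, with eight of ten from -1.1 kcal/mol to +0.4 kcal/mol: this step lies at the lower edge of that span. The class's median move, -0.4 kcal/mol, is small: what counts on a next step of this class computed alike is the allowance: the barrier at B3LYP/def2-SVP with the median added came within 0.8 kcal/mol of the barrier at B3LYP-D3(BJ)/def2-SVP in eight of ten or more of these steps. Tried on this step: 15.6 kcal/mol expected, 14.9 kcal/mol found at B3LYP-D3(BJ)/def2-SVP: off by 0.7 kcal/mol, inside the allowance.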